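`C[C:6]#[N+:9][O-:5].CCO[C:2]#[CH:8]>>CCO[c:2]1[c:6](C)[n:9][o:5][cH:8]1`

`C[C:6]#[N+:9][O-:5].COB(OC)[C:2]#[CH:8]>>COB(OC)[c:2]1[c:6](C)[n:9][o:5][cH:8]1`

As drawn, from left to right, either reaction is a 1,3-dipolar cycloaddition of a nitrile oxide to an alkyne.

One thing differs between the two drawings: the group on C2 of the alkyne. The ethoxy member carries an ethoxy group there, attached through its oxygen; the dimethoxyboryl member carries a boron atom with two methoxy groups on it, attached through the boron. C2 is itself a reacting atom, one that gains a bond, and the changed group stands directly on it. The other end of the alkyne, C8, bears a hydrogen, and C2-C8 is drawn as the triple bond. The other partner is the same in both reactions: a nitrile oxide with a methyl group on C6, a triple bond from C6 to N9, and O5 attached to N9, with a formal plus charge on N9 and a formal minus charge on O5. In both reactions two bonds form, C6-C2 and O5-C8, and no bond breaks as drawn. The products are isoxazoles, five-membered rings running C2, C6, N9, O5, C8 and back to C2, with no formal charges. Each has the methyl group on C6 and the hydrogen on C8. The ethoxy member gives the ring with ethoxy on C2, the dimethoxyboryl member the ring with boron on C2.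

Each structure is the one optimised at B3LYP-D3(BJ)/def2-SVP, whatever the level of its energy; no lower barrier is named where the two lie within 1.0 kcal/mol; a barrier means, for both members, the height above the separated molecules; all barriers here are electronic energies in the gas phase.

At B3LYP-D3(BJ)/def2-SVP one finds a barrier of 11.5 kcal/mol for the ethoxy member and of 8.3 kcal/mol for the dimethoxyboryl member, a gap of 3.2 kcal/mol with the dimethoxyboryl member as the lower.

The ethoxy member comes to a barrier of 14.4 kcal/mol at B3LYP-D3(BJ)/def2-TZVP, the dimethoxyboryl member to one of 10.8 kcal/mol: the dimethoxyboryl member has the lower barrier, by 3.6 kcal/mol.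

Going from B3LYP-D3(BJ)/def2-SVP to B3LYP-D3(BJ)/def2-TZVP, the barrier of the ethoxy member moves by +2.9 kcal/mol, that of the dimethoxyboryl member by +2.5 kcal/mol; taken as the dimethoxyboryl member's barrier less the ethoxy member's, the gap is -3.2 kcal/mol at B3LYP-D3(BJ)/def2-SVP and -3.6 kcal/mol at B3LYP-D3(BJ)/def2-TZVP, a move of 0.4 kcal/mol.

With 342 pairs of 234 reactions of this class counted, the median size of a barrier's move is 2.6 kcal/mol, that of a gap's move 0.3 kcal/mol; 0.8 kcal/mol or less is the move of eight gaps in ten; 180 of the pairs have a gap that is called at B3LYP-D3(BJ)/def2-SVP: at B3LYP-D3(BJ)/def2-TZVP the order is kept in 157 of these, turned round in none and too close to call in 23; the class's count takes in this pair too.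

For a further pair of this class, carry the gap over from B3LYP-D3(BJ)/def2-SVP to B3LYP-D3(BJ)/def2-TZVP unchanged and allow 0.8 kcal/mol, which covers eight cases of ten; the barriers themselves move at least twice as far: 2.6 kcal/mol in the median against 0.3 kcal/mol; how true either level is lies outside these numbers.

This pair's own move of the gap, 0.4 kcal/mol, lies within the 0.8 kcal/mol that covers eight cases of ten; the order of the two holds, with the dimethoxyboryl member the lower at B3LYP-D3(BJ)/def2-SVP as at B3LYP-D3(BJ)/def2-TZVP.

How often such an estimate holds was counted on some computed cases of the class; for further cases it may hold less often.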